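Two carbon-carbon bonds have to form between `CC/[CH:3]=[N+:7](\C)[CH2-:2]` and `CO/[CH:1]=[CH:5]/C`, and C3-N7 and C1-C5 each drop to a single bond in the same step. In the nitrogen-bearing molecule, C3 carries the ethyl group, C2 is the methylene end with the formal negative charge, and N7, which bears a methyl group and the formal positive charge, stands between them. In the alkene, C1 carries the methoxy group and C5 the methyl group. Each end of the chain C2, N7, C3 has to bond to an alkene carbon, and a ring of five atoms results.

The ends can pair in two ways. C3-C1 and C2-C5 are the new bonds on path 4 and path 3, as in `CC/[CH:3]=[N+:7](\C)[CH2-:2].CO/[CH:1]=[CH:5]/C>>CC[C@H:3]1[N:7](C)[CH2:2][C@H:5](C)[C@H:1]1OC`. C3-C5 and C2-C1 are the new bonds on path 1 and path 2, as in `CC/[CH:3]=[N+:7](\C)[CH2-:2].CO/[CH:1]=[CH:5]/C>>CC[C@H:3]1[N:7](C)[CH2:2][C@H:1](OC)[C@H:5]1C`. Path 4 is exo and ends in `CC[C@@H:3]1[C@H:1](OC)[C@@H:5](C)[CH2:2][N:7]1C`, whereas path 3 is endo and ends in `CC[C@@H:3]1[C@@H:1](OC)[C@H:5](C)[CH2:2][N:7]1C`. Endo and exo go by the alkene's methyl group here, and not by its ether group. Path 1 is endo and ends in `CC[C@@H:3]1[C@H:5](C)[C@@H:1](OC)[CH2:2][N:7]1C`, whereas path 2 is exo and ends in `CC[C@H:3]1[C@H:5](C)[C@@H:1](OC)[CH2:2][N:7]1C`. The methoxy group stands on the ring carbon next to C3 in the products of path 4 and path 3, and on the ring carbon next to C2 in those of path 1 and path 2.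

Three questions stand open. How far have the new bonds come at each transition state? How high is each barrier? Does the pairing of the ends, or the endo or exo shape, go with a difference in barrier?

For the bonds, by bond order is meant the Wiberg bond order in the IAO basis, by charge the IAO charge, at B3LYP-D3(BJ)/def2-SVP. In the calculation, the transition state is early in all four paths. For the energies, here the level is ωB97M-V/def2-TZVP//B3LYP-D3(BJ)/def2-SVP in the gas phase, energies are told in electronic energy and a barrier is measured from the separated molecules, save where something else is named.

Path 4 comes up for inspection with its exo shape. C3-C1 stands at 22% of its change in bond order at the transition state of path 4, and C2-C5 stands at 23% of its change in bond order. Read side by side, at the transition state of path 4, C2-C5 and C3-C1 are about equally far along. Path 4 has a 0.3 kcal/mol barrier in electronic energy above the separated molecules at ωB97M-V/def2-TZVP//B3LYP-D3(BJ)/def2-SVP in the gas phase on path 4.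

Path 1 brings the other pairing, with the endo shape. C3-C5 stands at 24% of its change in bond order at the transition state of path 1, and C2-C1 stands at 22% of its change in bond order. Here C3-C5 and C2-C1 are about equally far along at the transition state of path 1. Path 1 shows a 0.8 kcal/mol barrier in electronic energy above the separated molecules at ωB97M-V/def2-TZVP//B3LYP-D3(BJ)/def2-SVP in the gas phase on path 1.

Path 3 keeps the pairing of path 4 and is endo. C3-C1 stands at 27% of its change in bond order at the transition state of path 3, and C2-C5 stands at 28% of its change in bond order. Likewise, C2-C5 and C3-C1 are about equally far along at the transition state of path 3. Path 3 has a 2.4 kcal/mol barrier in electronic energy above the separated molecules at ωB97M-V/def2-TZVP//B3LYP-D3(BJ)/def2-SVP in the gas phase on path 3.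

Path 2 keeps the pairing of path 1 and is exo. C3-C5 stands at 23% of its change in bond order at the transition state of path 2, and C2-C1 stands at 23% of its change in bond order. Once again, C2-C1 and C3-C5 are about equally far along at the transition state of path 2. Path 2 comes to a -0.4 kcal/mol barrier in electronic energy above the separated molecules at ωB97M-V/def2-TZVP//B3LYP-D3(BJ)/def2-SVP in the gas phase on path 2.

Now the paths can be set against each other, pairing by pairing. Within the pairing of path 3 and path 4, the barrier in electronic energy above the separated molecules at ωB97M-V/def2-TZVP//B3LYP-D3(BJ)/def2-SVP in the gas phase on path 3, 2.4 kcal/mol, is higher than that on path 4, 0.3 kcal/mol. Within the pairing of path 1 and path 2, going from path 1 to path 2 lowers the barrier in electronic energy above the separated molecules at ωB97M-V/def2-TZVP//B3LYP-D3(BJ)/def2-SVP in the gas phase by 1.2 kcal/mol, from 0.8 kcal/mol to -0.4 kcal/mol. The two exo paths belong to different pairings, and for them the barrier in electronic energy above the separated molecules at ωB97M-V/def2-TZVP//B3LYP-D3(BJ)/def2-SVP in the gas phase of path 4 and that of path 2 lie 0.7 kcal/mol apart, which counts as about the same. Path 2 and path 4 lie too close to name a winner. The four barriers cover a range of 2.8 kcal/mol between the lowest and the highest value of the barrier in electronic energy above the separated molecules at ωB97M-V/def2-TZVP//B3LYP-D3(BJ)/def2-SVP in the gas phase in the series.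

What sets the transition states apart at the atoms? The methylene end C2 is the place to look. In rising order of the charge on C2 at the transition state: path 1, -0.35 e, and path 2, -0.35 e, about the same; path 4, -0.32 e, and path 3, -0.31 e, about the same. The opposite end of the chain shows a charge of -0.11 e on C3 at the transition state of path 2 beside a charge of -0.13 e on C3 at the transition state of path 3.

The finished ring comes next. The calculation gives a reaction energy on path 4 of -74.4 kcal/mol in electronic energy between the separate, relaxed molecules of the two sides at ωB97M-V/def2-TZVP//B3LYP-D3(BJ)/def2-SVP in the gas phase. Beside it stand a reaction energy on path 1 of -75.1 kcal/mol in electronic energy between the separate, relaxed molecules of the two sides at ωB97M-V/def2-TZVP//B3LYP-D3(BJ)/def2-SVP in the gas phase, a reaction energy on path 3 of -76.4 kcal/mol in electronic energy between the separate, relaxed molecules of the two sides at ωB97M-V/def2-TZVP//B3LYP-D3(BJ)/def2-SVP in the gas phase and a reaction energy on path 2 of -73.8 kcal/mol in electronic energy between the separate, relaxed molecules of the two sides at ωB97M-V/def2-TZVP//B3LYP-D3(BJ)/def2-SVP in the gas phase. Does the reaction energy go along with the barrier here?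

Among the four paths, in every pair that differs in both, the lower barrier in electronic energy above the separated molecules at ωB97M-V/def2-TZVP//B3LYP-D3(BJ)/def2-SVP in the gas phase goes with the higher reaction energy between the separate, relaxed molecules of the two sides.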